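What actually happens, bond by bond, when this azomethine ylide meets this alkyne?

Let us take it slowly and begin at the reactant end, where every bond stands as drawn on the left: `C=C/[CH:9]=[N+:2](\C)[CH2-:5].C[C:7]#[C:4]c1ncco1>>C=C[C@@H:9]1[N:2](C)[CH2:5][C:7](C)=[C:4]1c1ncco1`. The step drawn here, read from left to right, is a 1,3-dipolar cycloaddition of an azomethine ylide to an alkyne.

Read the left side atom by atom. In the ylide, C9 carries a hydrogen and a vinyl group and is double-bonded to N2. N2 carries a methyl group and the formal positive charge. C5 is a methylene end joined to N2, and it carries the formal negative charge. In the alkyne, C7 carries a methyl group, C4 carries the five-membered ring with its oxygen and nitrogen, and a triple bond joins the two carbons.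

Now the right side. C9 is bonded to C4 and C5 is bonded to C7, so two bonds form: C9-C4 and C5-C7. The atoms C9, N2, C5, C7 and C4 now make up a five-membered ring. C9-N2 drops to a single bond, and C4-C7 is drawn as a double bond. The vinyl group, both methyl groups and the ring with oxygen and nitrogen stay on the atoms that carried them.

Two conventions come in at this point. Unless something else is named, barriers are counted from the complex of the two partners and given in electronic energy, in the gas phase, at B3LYP-D3(BJ)/def2-SVP. Bond orders are Wiberg bond orders in the IAO basis.

Take the two pairs of atoms that end up bonded, C9 with C4 and C5 with C7: the point at 1% of the stretch of the path in which the bonds change has an electronic energy at B3LYP-D3(BJ)/def2-SVP in the gas phase of 3.7 kcal/mol above the complex of the two partners, with 2.89 Å for C9-C4 (bond order 0.04), 2.74 Å for C5-C7 (0.07).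

Where does the transition state lie? The transition state lies at 20% of the stretch of the path in which the bonds change. How high does it stand? The calculation gives a 5.6 kcal/mol barrier at B3LYP-D3(BJ)/def2-SVP in the gas phase, in electronic energy, above the complex of the two partners. Alongside it stands a 6.0 kcal/mol barrier at ωB97M-V/def2-TZVP//B3LYP-D3(BJ)/def2-SVP in the gas phase, in electronic energy, above the complex of the two partners. How far have the bond changes come at that saddle point? Judged by how far the bond changes have come at the transition state, 18% on average (under 40% early, over 60% late), the transition state is early; the per cent of the stretch says where it lies on the way, which is another measure.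

Now to the two new bonds, C5-C7 and C9-C4. Do they change together or one after the other? Along the path C5-C7 changes before C9-C4. In numbers, C5-C7 reaches half of its change at 34% of the stretch of the path in which the bonds change, and C9-C4 reaches half of its change at 60% of that stretch. The path runs in one stage.

Return to the same two pairs of atoms, C9 with C4 and C5 with C7: the point at 74% of the stretch of the path in which the bonds change has an electronic energy at B3LYP-D3(BJ)/def2-SVP in the gas phase of 30.0 kcal/mol below the complex of the two partners, with 1.93 Å for C9-C4 (bond order 0.70), 1.56 Å for C5-C7 (0.94).

The path goes on beyond the point at 74% of that stretch: the energy there is still 39.5 kcal/mol above the minimum at the product end of the path. The whole step comes out with a -69.5 kcal/mol reaction energy at B3LYP-D3(BJ)/def2-SVP in the gas phase, in electronic energy, between the minima at the two ends of the path.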